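`FC(F)(F)c1cccc([C@H:3]([CH:6]=[CH2:8])[S:7][C:1]#[N:5])c1`

C3 carries the aryl ring with its trifluoromethyl group, the vinyl group C6-C8 and the sulfur S7. S7 is joined to C1, and C1 carries the nitrogen N5 at the end of the cyano group. The reaction as drawn is `FC(F)(F)c1cccc([C@H:3]([CH:6]=[CH2:8])[S:7][C:1]#[N:5])c1>>FC(F)(F)c1cccc(/[CH:3]=[CH:6]/[CH2:8][N:5]=[C:1]=[S:7])c1`. As drawn, from left to right, this step is a [3,3]-sigmatropic rearrangement of an allylic cyanate or thiocyanate to an isocyanate or isothiocyanate. N5-C8 forms and S7-C3 breaks. In the same step, C3-C6 and C1-S7 rise to double bonds, C6-C8 drops to a single bond and C1-N5 drops from a triple to a double bond.

From the structures alone, one would picture C3, C6, C8, N5, C1 and S7 as one cyclic arrangement and would expect one transition state with no intermediate, a path in one stage. The forecaster reasoned that loosening S7-C3 would build benzylic character at C3 that the ring could spread out. It judged N5 a fairly weak nucleophile and C8 an unactivated alkene end. The forecaster concluded that S7-C3 would change before N5-C8. The product should be the more stable side, with the isothiocyanate group in place and the new double bond conjugated with the ring. The forecaster argued that this would pull the transition state toward the reactant side, but that the stretch needed in S7-C3 would keep it from being very early. It concluded that the transition state would be central. The forecaster reasoned that help from the ring at C3 would lower the cost of that cleavage, and it reasoned that the barrier would stay accessible.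

Now the path, from the reactant end onward. For the energies that come, unless something else is named, barriers are counted from the minimum at the reactant end of the path and given in electronic energy, in the gas phase, at B3LYP-D3(BJ)/def2-SVP. The bond orders are of Wiberg's kind, in the IAO basis and the charges are IAO charges. The atoms to watch are S7 and C3 on one side and N5 and C8 on the other: at 26% of the stretch of the path in which the bonds change, the electronic energy at B3LYP-D3(BJ)/def2-SVP in the gas phase is 9.8 kcal/mol above the minimum at the reactant end of the path, with N5-C8 at 2.62 Å (bond order 0.08), S7-C3 at 2.37 Å (0.53). The same two bonds, S7-C3 and N5-C8, come up again at the next stop: at 50% of that stretch the energy is 12.2 kcal/mol, with N5-C8 at 2.23 Å (bond order 0.26), S7-C3 at 2.67 Å (0.27). The path goes on beyond the point at 50% of that stretch: the energy there is still 28.6 kcal/mol above the minimum at the product end of the path. The step comes with a -16.4 kcal/mol reaction energy in electronic energy between the minima at the two ends of the path at B3LYP-D3(BJ)/def2-SVP in the gas phase.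

Where does the transition state lie? 49% of the stretch of the path in which the bonds change lies before the transition state. The blind forecast that the transition state would be central holds: early or late is judged here by the bond orders: on average the two forming and breaking bonds have come 46% of their way at the transition state (early under 40%, late over 60%), which makes it central; the place on the way, in per cent of the stretch, is a second measure. Do the two drawn bonds change together or one after the other? The blind forecast that S7-C3 would change before N5-C8 along the path holds: along the path N5-C8 lags behind S7-C3. In numbers, S7-C3 has made half of its change by 34% of the stretch of the path in which the bonds change, and N5-C8 has made half of its change by 64% of that stretch. As for the number of stages, the blind forecast that the path would run in one stage holds: the path runs in one stage.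

How high is the barrier? The calculation gives a barrier that comes to 22.6 kcal/mol in electronic energy above the minimum at the reactant end of the path at ωB97M-V/def2-TZVP//B3LYP-D3(BJ)/def2-SVP in the gas phase. On the energies of the path itself, the figure is a barrier that comes to 12.2 kcal/mol in electronic energy above the minimum at the reactant end of the path at B3LYP-D3(BJ)/def2-SVP in the gas phase. The blind forecast of 24.0 kcal/mol for the barrier in electronic energy above the minimum at the reactant end of the path at B3LYP-D3(BJ)/def2-SVP in the gas phase was 11.8 kcal/mol too high. With the geometries unchanged, a better level, ωB97M-V/def2-TZVP, gives this step a reaction energy of -7.4 kcal/mol.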